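Question: for the step `C[CH2:1][NH:7][C@@H:6](O)[N:3](O)O>>[H]/[N:7]=[CH:6]/O.C[CH2:1][N:3](O)O`, how high is the barrier, how long are the changing bonds at the transition state, and where between the two sides does that transition state stand?

The forecaster thought at once of an alkyl group handed between two nitrogen atoms that share one carbon. The drawn structures show what has to happen. In the reactant `C[CH2:1][NH:7][C@@H:6](O)[N:3](O)O` the carbon C6 carries a hydroxyl group, the ethylamino nitrogen N7 and the dihydroxyamino nitrogen N3. In the products `[H]/[N:7]=[CH:6]/O` and `C[CH2:1][N:3](O)O` the ethyl carbon C1 sits on N3. C1-N3 forms, C1-N7 breaks, C6-N3 breaks, and C6-N7 rises to a double bond. The reacting atoms C1, N7, C6 and N3 form a ring of four atoms at the transition state.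

The forecaster reasoned that a saturated carbon shifting within so small a ring would be electronically disfavoured. It reasoned that the migrating carbon would have to bond to two nitrogens at once with a single orbital, and that the lone pair meant to become the new double bond would be only partly developed at the saddle point. The barrier was therefore expected to be high, above what a plain proton shift would cost. The forecaster judged that the substituents would change this only slightly. It thought that the hydroxyl group on C6 would support the growing double bond by donation. The forecaster argued that the two hydroxyl groups on N3 would make that nitrogen a poor donor toward C6, so that C6-N3 should be weak and polarised from the beginning. The ethyl group was thought to bring no special stabilisation. Because the forecaster judged bond breaking at C6 to be easier than bond making at C1, it expected C6-N3 to be clearly stretched at the saddle point. The forming C1-N3 bond was expected to be longer than that. For the position of the transition state between reactant and products, the forecaster concluded that it would be central.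

The saddle point and the energies are the RGD1 data set's: electronic energies at B3LYP-D3/TZVP in the gas phase, each side as the set optimised it, each molecule on its own. The set assigned the saddle point to this reaction with a trained classifier and reports no path followed from it at a DFT level. Bond orders (Wiberg, IAO basis) and IAO charges are ours, at B3LYP-D3(BJ)/def2-SVP on the set's geometries.

The geometry comes before the energies. For the new bond to the ethyl carbon, the optimised saddle point has C1-N3 at 2.12 Å at the transition state. The forecast of 2.15 Å for C1-N3 was 0.03 Å too long, which counts as a hit. The bond that the ethyl carbon gives up can be set beside it: C1-N7 at the transition state, 2.32 Å, is longer than C1-N3, 2.12 Å. The bond from C6 to the departing nitrogen is the next to look at, and the computed structure shows C6-N3 at 1.58 Å at the transition state. On this length, the forecast of 1.98 Å for C6-N3 was 0.40 Å too long.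

The bond orders describe the same picture in another measure. The ring shows a bond order of 0.40 for C1-N3 and a bond order of 0.40 for C1-N7. The two bonds at C6 come with a bond order of 0.76 for C6-N3 and a bond order of 1.25 for C6-N7. As shares of each bond's change between reactant and products: C1-N3 stands at 41% of its change in bond order, and C1-N7 stands at 60% of its change in bond order. For the third bond, C6-N3 stands at 18% of its change in bond order. Over all of them, the three forming and breaking bonds have made 40% of their change in bond order on average. As to where the saddle point stands: the blind forecast that the transition state would be central does not hold: the transition state is early.

The energies remain. Between reactant and products the calculation gives a reaction energy that comes to 9.8 kcal/mol. For the back reaction there is a reverse barrier above the separate products that comes to 67.1 kcal/mol. In the forward direction the saddle point means a 76.8 kcal/mol barrier above the reactant. The blind forecast of 55.0 kcal/mol for the barrier was 21.8 kcal/mol too low.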